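The question: how does the reaction `CCO[C:6]1=[CH:7][CH:5]=[CH:2][C@@H:8]1[SiH:9](C)C>>CCO[C:6]1=[CH:8][C@@H:2]([SiH:9](C)C)[CH:5]=[CH:7]1` run along its path, and how high is its barrier?

As drawn, the molecule is built on a five-membered carbon ring. Si9 sits on the saturated ring carbon C8 and carries two methyl groups and one hydrogen. C8 has two ring neighbours: C2, which bears only a hydrogen, and C6, which bears the ethoxy group. The ring double bonds on the left are C6-C7 and C2-C5.

The step drawn here, read from left to right, is a [1,5]-sigmatropic shift of a silyl group around a cyclopentadiene ring.

Si9-C2 forms and Si9-C8 breaks. C8-C6 and C5-C7 each rise to a double bond, while C2-C5 and C7-C6 each drop to a single bond.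

From these structures the forecaster reasoned that silicon could sit bridged over two ring carbons because it was large and polarisable. It thought that partly formed bonds to both carbons would make the shift easy. The forecaster expected the ethoxy group on C6 to donate into the diene and to help the bridging silicon, which should bring the barrier down a little. The forecaster reasoned that C8 and C2 were ring carbons of similar type, so that the breaking of Si9-C8 and the making of Si9-C2 should run together. One transition state should then lie near the middle of the path, with Si9 bridged between C8 and C2 and with no intermediate on the way.

For the numbers, what follows is electronic energy at B3LYP-D3(BJ)/def2-SVP in the gas phase wherever nothing else is named, with each barrier counted from the minimum at the reactant end of the path. Throughout, the bond orders are of Wiberg's kind, in the IAO basis and the charges are IAO charges.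

The two bonds to watch are Si9-C2 and Si9-C8. At 26% of the stretch of the path in which the bonds change the electronic energy at B3LYP-D3(BJ)/def2-SVP in the gas phase is 12.8 kcal/mol above the minimum at the reactant end of the path, with Si9-C2 at 2.38 Å (bond order 0.16), Si9-C8 at 2.01 Å (0.65).

Where does the transition state lie? The transition state lies at 49% of the stretch of the path in which the bonds change. The blind forecast that the transition state would be central holds: judged by how far the bond changes have come, the transition state is central.

How high is the barrier? The calculation gives a 17.7 kcal/mol barrier in electronic energy above the minimum at the reactant end of the path at B3LYP-D3(BJ)/def2-SVP in the gas phase. Beside it stands a 15.6 kcal/mol barrier in electronic energy above the minimum at the reactant end of the path at ωB97M-V/def2-TZVP//B3LYP-D3(BJ)/def2-SVP in the gas phase. The blind forecast of 14.0 kcal/mol for the barrier in electronic energy above the minimum at the reactant end of the path at B3LYP-D3(BJ)/def2-SVP in the gas phase was 3.7 kcal/mol too low.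

Now the two bonds at silicon. Si9-C2 reaches half of its change at 48% of the stretch of the path in which the bonds change, and Si9-C8 reaches half of its change at 48% of that stretch. The sequence of the two: the blind forecast that the two bonds would change together along the path is left without a verdict here. The forecast that the path would run in one stage holds: along the path the bonds change in one stage.

The atoms to watch stay Si9, C2 and C8: at 50% of the stretch of the path in which the bonds change the electronic energy at B3LYP-D3(BJ)/def2-SVP in the gas phase is 17.7 kcal/mol above the minimum at the reactant end of the path, with Si9-C2 at 2.14 Å (bond order 0.44), Si9-C8 at 2.18 Å (0.38).

At 50% of that stretch the path is not yet at its end: the energy there lies 14.3 kcal/mol above the minimum at the product end of the path. The step has a reaction energy of 3.4 kcal/mol in electronic energy between the minima at the two ends of the path at B3LYP-D3(BJ)/def2-SVP in the gas phase.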